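Let us start with what you can read straight off the two drawings. The first partner is `C[Si](C)(C)[N:5]=[N+:4]=[N-:1]`. It is a chain of three nitrogen atoms, and the silicon atom with its three methyl groups sits on N5. N4 in the middle carries the formal positive charge, and N1 at the free end carries the formal negative one. The second partner is `Br[C:8]#[CH:9]`. It has a triple bond between two carbon atoms; C8 bears the bromine atom and C9 bears a hydrogen atom.

Now look at the product, `C[Si](C)(C)[n:5]1[n:4][n:1][c:8](Br)[cH:9]1`. What has happened? A ring of five atoms has closed, made of three nitrogen atoms and two carbon atoms. N5, the nitrogen with the silyl group, is now joined to C9. N1 is now joined to C8, the carbon with the bromine. So two bonds form, N5-C9 and N1-C8, and no bond is drawn as broken. The triple bond C9-C8 drops to a ring bond of the product. At the transition state the reacting atoms form a ring of five atoms.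

That leaves you with three questions. Where on the path does the transition state lie? How high is it? And do the two new bonds change side by side, or one and then the other?

Two conventions come in here. On the energies: unless something else is named, an energy here is an electronic energy at B3LYP-D3(BJ)/def2-SVP in the gas phase, and a barrier is counted from the complex of the two partners. On the bonds: bond orders are Wiberg bond orders in the IAO basis.

We walk the path from the reactant end. Keep your eye on the two gaps that have to close, the one from the silylated nitrogen to the carbon with the hydrogen, and the one from the terminal nitrogen to the carbon with the bromine. In the calculation, at 24% of the stretch of the path in which the bonds change the electronic energy at B3LYP-D3(BJ)/def2-SVP in the gas phase is 21.5 kcal/mol above the complex of the two partners, with N5-C9 at 2.20 Å (bond order 0.23), N1-C8 at 2.30 Å (0.21).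

Where is the top of the hill? Close by: the transition state comes at 31% of the stretch of the path in which the bonds change. By the measure of the bonds themselves, judged by how far the bond changes have come, the transition state is early.

How high is it? The saddle point stands for a barrier of 22.1 kcal/mol in electronic energy above the complex of the two partners at B3LYP-D3(BJ)/def2-SVP in the gas phase. A single-point energy on the same geometry yields a barrier of 25.6 kcal/mol in electronic energy above the complex of the two partners at ωB97M-V/def2-TZVP//B3LYP-D3(BJ)/def2-SVP in the gas phase.

Go on beyond the top and look at the same two contacts again, and at the energy beside them. The computed path shows that at 77% of the stretch of the path in which the bonds change the electronic energy at B3LYP-D3(BJ)/def2-SVP in the gas phase is 18.1 kcal/mol below the complex of the two partners, with N5-C9 at 1.67 Å (bond order 0.95), N1-C8 at 1.68 Å (0.95).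

Set the two points next to each other yourself, distance by distance and bond order by bond order. One question is still open: what is the order of the two new bonds? The answer of the calculation is that along the path N5-C9 and N1-C8 change together.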